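`C[C@@H:2]1[CH:7]=[C:5](C=O)[O:6]1`

Let us look at what sits where before we touch anything. We have a four-membered ring of three carbons and one oxygen. C2 carries a methyl group and a hydrogen, C5 carries a formyl group, C7 stands between those two carbons with its own hydrogen, and O6 closes the ring by joining C5 to C2. We write the step out in full: `C[C@@H:2]1[CH:7]=[C:5](C=O)[O:6]1>>C/[CH:2]=[CH:7]/[C:5](C=O)=[O:6]`.

On the right the ring is open. The methyl group stands on C2, which is now doubly bonded to C7, and O6 has become a carbonyl oxygen on C5, right beside the formyl group.

As drawn, from left to right, this step is a four-electron ring opening of a 2H-oxete.

Reading across the drawing, O6-C2 breaks. O6-C5 rises to a double bond, C7-C2 rises to a double bond as well, and C5-C7 drops to a single bond. The saddle point and the minima on both sides were optimised at B3LYP-D3(BJ)/def2-SVP, and each other level is a single point on those structures. We have three questions for the board. How high is the barrier at the level of the geometry? What do the other two levels give for this same saddle point? And how far does each of them stand from the geometry's own level?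

We need a convention before any energy: energies are given in electronic energy at B3LYP-D3(BJ)/def2-SVP in the gas phase, unless something else is named, and a barrier is counted from the reactant at its lowest located minimum. The reactant faces a 23.3 kcal/mol barrier in electronic energy above the reactant at its lowest located minimum at B3LYP-D3(BJ)/def2-SVP in the gas phase. With the double-zeta single point we come to a 23.3 kcal/mol barrier in electronic energy above the reactant at its lowest located minimum at B3LYP/6-31G(d)//B3LYP-D3(BJ)/def2-SVP in the gas phase. The last level on our list brings a 25.7 kcal/mol barrier in electronic energy above the reactant at its lowest located minimum at ωB97X-D/6-311+G(d,p)//B3LYP-D3(BJ)/def2-SVP in the gas phase.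

Now we turn to the two ends of the step. Going from `C[C@@H]1C=C(C=O)O1` to `C/C=C/C(=O)C=O`, the calculation has a reaction energy of -26.9 kcal/mol in electronic energy between the separate, relaxed molecules of the two sides at B3LYP-D3(BJ)/def2-SVP in the gas phase. Next on the board we write a reaction energy of -26.3 kcal/mol in electronic energy between the separate, relaxed molecules of the two sides at B3LYP/6-31G(d)//B3LYP-D3(BJ)/def2-SVP in the gas phase. Beneath it goes a reaction energy of -24.5 kcal/mol in electronic energy between the separate, relaxed molecules of the two sides at ωB97X-D/6-311+G(d,p)//B3LYP-D3(BJ)/def2-SVP in the gas phase.

That leaves the shifts against the geometry's own level, which we take in the same order. In electronic energy in the gas phase, the change from B3LYP-D3(BJ)/def2-SVP to B3LYP/6-31G(d)//B3LYP-D3(BJ)/def2-SVP moves the barrier, counted from the reactant at its lowest located minimum, by 0.1 kcal/mol, which counts as about the same. For the remaining level, in electronic energy in the gas phase, the change from B3LYP-D3(BJ)/def2-SVP to ωB97X-D/6-311+G(d,p)//B3LYP-D3(BJ)/def2-SVP raises the barrier, counted from the reactant at its lowest located minimum, by 2.3 kcal/mol.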